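Question: for the addition drawn as `C1CC1/[CH:1]=[CH:4]/[CH:9]=[CH2:6].O=C/[CH:8]=[CH:2]/Cl>>O=C[C@@H:8]1[CH2:6][CH:9]=[CH:4][C@H:1](C2CC2)[C@H:2]1Cl`, how high is the barrier, how long are the two forming bonds at the saddle point, and where along the path does that saddle point lie?

The forecaster thought at once of a ring closure in a single event between a chain of four carbons and a double bond. As drawn, C1-C2 and C6-C8 form. C9-C4 rises to a double bond. C6-C9, C4-C1 and C8-C2 each drop to a single bond. The aldehyde group stands on C8, the chlorine on C2 and the cyclopropyl group on C1, while C6 is a plain methylene end.

The forecaster reasoned that the aldehyde group would draw electron density out of the double bond and that C2 should be its most electrophilic carbon. To the forecaster the chlorine would count for little either way. The forecaster pictured the cyclopropyl group as a mild donor, so that the nucleophilic character of the four-carbon chain should gather at C6. The forecaster judged that the pairing asked about would join the donor-bearing end to the electrophilic carbon and would join the nucleophilic end to the carbon beside the aldehyde. The forecaster argued that this would be the less matched of the two pairings and that the cyclopropyl group and the chlorine would meet on one forming bond. A barrier above that of a well-matched case was expected, and the forecaster thought that the aldehyde group would still keep it moderate. On the geometry, the forecaster reasoned that C2 should engage more strongly, so C1-C2 should be the shorter contact and C6-C8 the longer one. The forecaster assumed that the load on C1-C2 would keep the difference between them small. The forecaster concluded that both contacts would stay beyond a single bond and that the transition state should be central.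

Now the calculation. To fix the names, partner A is `[CH2:6]=[CH:9]/[CH:4]=[CH:1]/C1CC1`, which bears C1, C4, C6 and C9, and partner B is `O=C/[CH:8]=[CH:2]/Cl`, which bears C2 and C8. The reacting atoms form a ring of six atoms at the saddle point, in the endo, s-cis arrangement, and the vibrational analysis there has a single imaginary frequency of 465i cm-1. Along the reaction coordinate, along the path the bonds change in one stage.

The geometry comes before the energy. At the methylene end, the optimised structure has C6-C8 at 2.34 Å at the transition state. On this contact, the forecast of 2.40 Å for C6-C8 is 0.06 Å longer than the calculated value and counts as a hit. The same pair of atoms ends as C6-C8 at 1.53 Å at the product end of the path. At the end that carries the cyclopropyl group and the chlorine, the saddle point shows C1-C2 at 2.14 Å at the transition state. The forecast of 2.20 Å for C1-C2 is 0.06 Å longer than the calculated value and counts as a hit. Side by side, C1-C2 at the transition state, 2.14 Å, is shorter than C6-C8, 2.34 Å.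

Next comes the energy, and a convention is needed for it: barriers are counted from the separated molecules; unless something else is named they are given in free energy (low modes after Grimme, 1 atm), in the gas phase, at PBE0-D3(BJ)/def2-TZVP//B3LYP-D3(BJ)/def2-SVP. The climb can be taken apart into distortion and interaction: the 22.3 kcal/mol of electronic energy to distort partner A, the 13.2 kcal/mol of electronic energy to distort partner B and the electronic interaction energy of -24.8 kcal/mol between them add up to the barrier of 10.7 kcal/mol in electronic energy above the separated molecules at B3LYP-D3(BJ)/def2-SVP in the gas phase. Between the two costs, the electronic distortion energy of partner A at B3LYP-D3(BJ)/def2-SVP in the gas phase, 22.3 kcal/mol, is larger than that of partner B, 13.2 kcal/mol. For the whole reaction the calculation finds a reaction energy of -24.4 kcal/mol in free energy (low modes after Grimme, 1 atm) between the separate, relaxed molecules of the two sides at PBE0-D3(BJ)/def2-TZVP//B3LYP-D3(BJ)/def2-SVP in the gas phase. The quantity that the question asks for is a 29.7 kcal/mol barrier in free energy (low modes after Grimme, 1 atm) above the separated molecules at PBE0-D3(BJ)/def2-TZVP//B3LYP-D3(BJ)/def2-SVP in the gas phase. As to its height, the blind forecast of 27.0 kcal/mol for the barrier in free energy (low modes after Grimme, 1 atm) above the separated molecules at PBE0-D3(BJ)/def2-TZVP//B3LYP-D3(BJ)/def2-SVP in the gas phase lies 2.7 kcal/mol under the calculated value.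

What remains is the place of the saddle point on the path, which is read from bond orders; by bond order is meant the Wiberg bond order in the IAO basis, by charge the IAO charge, at B3LYP-D3(BJ)/def2-SVP. For the two new contacts, the bond order of C6-C8 at the transition state, 0.30, is smaller than that of C1-C2, 0.42. In the carbon framework the computed values are C9-C4 with a bond order of 1.40 at the transition state, C6-C9 with a bond order of 1.50 and C4-C1 with a bond order of 1.40. Measured against the full change of each bond, the two forming bonds have made 36% of their change in bond order on average. Regarding the position, the blind forecast that the transition state would be central does not hold: the saddle point is early.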